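Bonds to make and break in `N#C[C:5]([CH:3]=[CH2:1])=[CH2:4].C[C:6](c1ccccc1)=[S:2]>>C[C@:6]1(c2ccccc2)[CH2:4][C:5](C#N)=[CH:3][CH2:1][S:2]1`: C4-C6 and C1-S2 form, and no bond breaks outright. As drawn, from left to right, this step is a hetero-Diels-Alder reaction of a diene with a thiocarbonyl compound.

The diene is `[CH2:1]=[CH:3][C:5](=[CH2:4])C#N`, a chain of four carbons in the order C4, C5, C3, C1, with double bonds C4-C5 and C3-C1 and the single bond C5-C3 between them. C4 and C1 are both unsubstituted methylene ends. C3 carries one hydrogen, and C5 carries the cyano group, so the substituent stands on an inner carbon, right next to C4. The partner is `C[C:6](=[S:2])c1ccccc1`, a thioketone: C6 is double-bonded to S2 and bears a methyl group and a phenyl ring, and S2 bears nothing else.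

Note the pairing: C4, the methylene end beside the cyano-bearing carbon, bonds to the thiocarbonyl carbon C6, and C1, the other methylene end, bonds to S2. C4-C5 drops to a single bond, C3-C1 drops to a single bond, C5-C3 rises to a double bond, and C6-S2 drops to a single bond.

What is new in `C[C@:6]1(c2ccccc2)[CH2:4][C:5](C#N)=[CH:3][CH2:1][S:2]1` is a six-membered ring of S2 and five carbons. C6 now bears methyl, phenyl, S2 and C4, and it is a stereocentre, drawn as a single configuration. The transition state of this step is endo, with phenyl as the reference group, and its reacting atoms form a ring of six atoms.

The geometries come from B3LYP-D3(BJ)/def2-SVP; the barriers, electronic energies in the gas phase, count from the separated molecules. From B3LYP/def2-SVP to B3LYP-D3(BJ)/def2-SVP this step's barrier goes from 20.1 kcal/mol to 6.2 kcal/mol: by -13.9 kcal/mol. The moves of 148 steps computed alike in its class have the median -12.4 kcal/mol; eight of ten are found in the span from -14.7 kcal/mol to -9.6 kcal/mol: this step lies inside that span. On a next step computed alike the B3LYP/def2-SVP barrier and the class's median together estimate the barrier that B3LYP-D3(BJ)/def2-SVP would give, allowance 2.8 kcal/mol: eight of ten or more of the steps counted came within the allowance. With nothing added this step's barriers at B3LYP/def2-SVP and at B3LYP-D3(BJ)/def2-SVP lie 13.9 kcal/mol apart; the sum with the median, 7.7 kcal/mol, is 1.5 kcal/mol off, within the allowance. This step belongs to the 148 steps counted.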